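On the left of the arrow stand two molecules. In `C=C/[CH:4]=[N+:7](/C)[O-:6]` the carbon C4 carries a vinyl group and one hydrogen and is joined by a double bond to N7; N7 bears the positive formal charge and a methyl group, and O6, bound to N7, bears the negative formal charge. In `FC(F)C[C:3]#[CH:2]` C2 is the terminal carbon of the triple bond and holds one hydrogen, while C3, the inner carbon, carries a difluoroethyl group: a methylene next to C3, then a carbon with two fluorines. Neither C2 nor C3 carries a fluorine itself. The reaction as drawn is `C=C/[CH:4]=[N+:7](/C)[O-:6].FC(F)C[C:3]#[CH:2]>>C=C[C@@H:4]1[N:7](C)[O:6][C:3](CC(F)F)=[CH:2]1`. As drawn, from left to right, this step is a 1,3-dipolar cycloaddition of a nitrone to an alkyne.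

Reading the labels across the arrow, C4 ends up bound to C2 and O6 to C3. So C4-C2 forms, O6-C3 forms, and a ring of five atoms closes, running C4, N7, O6, C3, C2. C4-N7 drops to a single bond. C2-C3 stands as a double bond in the ring as drawn, and N7 and O6 remain joined there. The vinyl group stays on C4, the methyl group on N7 and the difluoroethyl group on C3, all three now as substituents of the ring. Three things stay open: the place of the transition state on the path, its height and the progress of the new bonds.

Here the level is B3LYP-D3(BJ)/def2-SVP in the gas phase, energies are told in electronic energy and a barrier is measured from the complex of the two partners, save where something else is named. By bond order is meant the Wiberg bond order in the IAO basis. The path has a single stage. Along the path the atoms to watch are the pairs C4, C2 and O6, C3. 25% into the stretch of the path in which the bonds change, the electronic energy at B3LYP-D3(BJ)/def2-SVP in the gas phase stands at 14.9 kcal/mol above the complex of the two partners; C4-C2 is 2.34 Å long (bond order 0.18), O6-C3 is 2.26 Å long (0.17). Where on the path does the transition state lie? The transition state is reached at 40% of the stretch of the path in which the bonds change. How high does it stand? The calculation gives a 17.8 kcal/mol barrier at B3LYP-D3(BJ)/def2-SVP in the gas phase, in electronic energy, above the complex of the two partners, and beside it stands a 19.1 kcal/mol barrier at ωB97M-V/def2-TZVP//B3LYP-D3(BJ)/def2-SVP in the gas phase, in electronic energy, above the complex of the two partners. How far have the two forming bonds come at the transition state? The two forming bonds have made 33% of their change in bond order at the transition state, on average: by that measure (under 40% early, over 60% late) it is early; where it lies on the way, in per cent of the stretch, is another measure.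

Then C4-C2 and O6-C3 are the bonds to read once more. 96% into the stretch of the path in which the bonds change, the electronic energy at B3LYP-D3(BJ)/def2-SVP in the gas phase stands at 25.0 kcal/mol below the complex of the two partners; C4-C2 is 1.57 Å long (bond order 0.94), O6-C3 is 1.48 Å long (0.94). The point at 96% of that stretch is not the path's end: its energy stands 9.0 kcal/mol above the minimum at the product end of the path. The calculation finds a reaction energy of -34.0 kcal/mol at B3LYP-D3(BJ)/def2-SVP in the gas phase, in electronic energy, between the minima at the two ends of the path.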